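Start with what is drawn. The reactant `O=[CH:2][O:5][NH:1][OH:7]` is a short chain: a formyl group on C2, whose carbon also carries its carbonyl oxygen and one hydrogen, then the ester-type oxygen O5, then the nitrogen N1 with its hydrogen, and at the end the hydroxyl oxygen O7. The products are `O=[CH:2][OH:7]` and `[O:5]=[NH:1]`. To get from one side to the other, the hydroxyl group has to move from nitrogen to carbon: C2-O7 forms, N1-O7 breaks and C2-O5 breaks. In the drawn structures N1-O5 rises to a double bond. The reacting atoms C2, O5, N1 and O7 form a ring of four atoms at the transition state.

What would one expect from these structures alone? The forecaster reasoned that the formyl carbon is the site open to attack and that O7 could offer a lone pair to it. It reasoned that O7 would therefore lean onto C2 at the start, and that N1-O7 would give way only once that new contact was built. From this the forecaster concluded that the path would run in two stages through one transition state. The forecaster thought that the products would be the better bonded side, so it reasoned that the transition state should not sit late, and it expected a central one. The forecaster argued that the small cyclic arrangement would align the orbitals poorly, so the barrier should be high for a shift inside one molecule.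

Now the path itself. On conventions: unless something else is named, an energy here is an electronic energy at B3LYP-D3(BJ)/def2-SVP in the gas phase, and a barrier is counted from the minimum at the reactant end of the path. For reading the bonds, the bond orders are of Wiberg's kind, in the IAO basis.

The thing to watch on the way up is the gap between O7 and C2, set against the two bonds that have to go. On the climb, 26% into the stretch of the path in which the bonds change, the electronic energy at B3LYP-D3(BJ)/def2-SVP in the gas phase stands at 28.9 kcal/mol above the minimum at the reactant end of the path; C2-O7 is 2.09 Å long (bond order 0.12), C2-O5 is 1.50 Å long (0.83), N1-O7 is 1.50 Å long (0.94).

Where does the top lie? Along this coordinate, the transition state lies at 58% of the stretch of the path in which the bonds change. With regard to its position, the blind forecast that the transition state would be central holds: judged by how far the bond changes have come, the transition state is central. At that top the calculation gives a barrier in electronic energy above the minimum at the reactant end of the path at B3LYP-D3(BJ)/def2-SVP in the gas phase that comes to 54.1 kcal/mol. A single-point energy on the same geometry yields a barrier in electronic energy above the minimum at the reactant end of the path at ωB97M-V/def2-TZVP//B3LYP-D3(BJ)/def2-SVP in the gas phase that comes to 56.8 kcal/mol. As for the height, the blind forecast of 34.0 kcal/mol for the barrier in electronic energy above the minimum at the reactant end of the path at B3LYP-D3(BJ)/def2-SVP in the gas phase lies 20.1 kcal/mol under the calculated value.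

Beyond the top, look again at the same three distances, now with the hydroxyl group on its way to carbon and the nitrogen fragment on its way out. On the product side, 75% into the stretch of the path in which the bonds change, the electronic energy at B3LYP-D3(BJ)/def2-SVP in the gas phase stands at 43.9 kcal/mol above the minimum at the reactant end of the path; C2-O7 is 1.62 Å long (bond order 0.74), C2-O5 is 1.96 Å long (0.23), N1-O7 is 2.00 Å long (0.23).

Do the three bonds change one by one? For each of them the calculation marks a midpoint of its own. C2-O5 reaches half of its change at 49% of the stretch of the path in which the bonds change. N1-O7 reaches half of its change at 58% of that stretch, and C2-O7 reaches half of its change at 63% of that stretch. Turning to the sequence of the hydroxyl transfer: the blind forecast that C2-O7 would change before N1-O7 along the path stays open: the calculation does not settle it. The forecast that the path would run in two stages does not hold: the path has a single stage.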